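`[H]/N=C\[C:6]([O:3][CH:7]=O)=[CH:1]/C`

Student: When a paper quotes a barrier for this formyl shift, how does the number depend on the level that is named beside it?

Tutor: Look at the ring in which the bonds change. At the saddle point the reacting atoms C1, C6, O3 and C7 form a ring of four atoms. The starting molecule is `[H]/N=C\[C:6]([O:3][CH:7]=O)=[CH:1]/C`. In it O3 carries the formyl carbon C7 and is bonded to C6, and C6 is doubly bonded to C1, which bears a methyl group. The product is `[H]/N=C\[C:6](=[O:3])[CH:1](C)[CH:7]=O`. Here the formyl group stands on carbon. C1-C7 forms and C7-O3 breaks. C6-O3 rises to a double bond, and C1-C6 drops to a single bond. The imine group next to C6 is drawn the same way on both sides of the arrow.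

Now the way the energies were obtained. The saddle point and the minima on both sides of it were optimised once, and each further level is a single point on those structures. For everything below, the level is B3LYP-D3(BJ)/def2-SVP in the gas phase and the energies are given in electronic energy, unless something else is named; a barrier is counted from the minimum at the reactant end of the path. How high is the climb through this ring, and what does each of the other levels make of it? Taking one level after another, with the saddle point and the minima on both sides kept as optimised at B3LYP-D3(BJ)/def2-SVP, the barrier in electronic energy above the minimum at the reactant end of the path in the gas phase comes to 43.7 kcal/mol at B3LYP-D3(BJ)/def2-SVP, 44.1 kcal/mol at B3LYP/def2-SVP, 48.2 kcal/mol at M06-2X/def2-TZVP and 45.4 kcal/mol at ωB97M-V/def2-TZVP.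

What lies between the two ends of the path? At the geometry's own level the calculation finds a reaction energy of -0.9 kcal/mol in electronic energy between the minima at the two ends of the path at B3LYP-D3(BJ)/def2-SVP in the gas phase. The same functional with the dispersion term left off yields a reaction energy of -0.3 kcal/mol in electronic energy between the minima at the two ends of the path at B3LYP/def2-SVP//B3LYP-D3(BJ)/def2-SVP in the gas phase. Next comes a reaction energy of -0.1 kcal/mol in electronic energy between the minima at the two ends of the path at M06-2X/def2-TZVP//B3LYP-D3(BJ)/def2-SVP in the gas phase. The fourth entry is a reaction energy of -2.4 kcal/mol in electronic energy between the minima at the two ends of the path at ωB97M-V/def2-TZVP//B3LYP-D3(BJ)/def2-SVP in the gas phase.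

Your question was about the distance of each barrier from the one at the geometry's own level, and I take the levels in the same order again. To begin, in electronic energy in the gas phase, the change from B3LYP-D3(BJ)/def2-SVP to B3LYP/def2-SVP//B3LYP-D3(BJ)/def2-SVP moves the barrier, counted from the minimum at the reactant end of the path, by 0.4 kcal/mol, which counts as about the same. Then, in electronic energy in the gas phase, the change from B3LYP-D3(BJ)/def2-SVP to M06-2X/def2-TZVP//B3LYP-D3(BJ)/def2-SVP raises the barrier, counted from the minimum at the reactant end of the path, by 4.5 kcal/mol. Finally, in electronic energy in the gas phase, the change from B3LYP-D3(BJ)/def2-SVP to ωB97M-V/def2-TZVP//B3LYP-D3(BJ)/def2-SVP raises the barrier, counted from the minimum at the reactant end of the path, by 1.6 kcal/mol.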